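On the left of the arrow stand the two molecules, on the right the ring they give: `COC(=O)c1cccc([C:4]#[N+:7][S-:9])c1.C[CH:6]=[CH2:5]>>COC(=O)c1cccc([C:4]2=[N:7][S:9][CH2:5][C@@H:6]2C)c1`. As drawn, from left to right, this step is a 1,3-dipolar cycloaddition of a nitrile sulfide to an alkene.

Start with the groups at the reacting atoms. One molecule is a benzene ring with two substituents meta to each other: a methyl ester group and the chain of C4, N7 and S9, joined to the ring through C4. Apart from the aryl ring, C4 has only its triple bond to N7. N7 carries the formal plus charge. S9 stands at the end of the chain, carries the formal minus charge and has no other substituent. The other molecule is propene. C5 is its methylene end, with two hydrogens, and C6 carries one hydrogen and the methyl group.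

Two bonds form. C4-C6 joins the aryl-bearing carbon to the methyl-bearing carbon, and S9-C5 joins the sulfur to the methylene end. C6-C5 drops to a single bond. C4-N7, drawn triple on the left, is drawn double on the right. The product carries no formal charges. Its ring has five members: three carbons, one nitrogen and one sulfur. The aryl group and the methyl group are on neighbouring ring carbons, and C6 is a stereocentre, drawn with one configuration.

Nothing was optimised in a solvent model: the gas-phase geometries are kept, and the energy in such a model is computed on them as they are; a barrier is counted from the separated molecules; the level is B3LYP-D3(BJ)/def2-SVP throughout, and the kind of energy is electronic. This step's barrier is 5.8 kcal/mol in the gas phase and 8.1 kcal/mol in a conductor-like polarizable continuum model of acetonitrile, and the shift is +2.3 kcal/mol. Across the 570 steps counted in this class, a median shift of +2.6 kcal/mol is found, and a span of +1.7 kcal/mol to +4.4 kcal/mol for eight of ten; this step, itself counted, lies within that span. When a further step of the class is taken up, add 2.6 kcal/mol to the value in the gas phase, and the result estimates that step's barrier in the conductor-like model of acetonitrile, the margin being 1.8 kcal/mol, the span's greatest distance from the median; no error of a continuum model is in that margin, only the spread of the shift; the margin of this class is larger than half of its median shift (1.8 kcal/mol against 2.6 kcal/mol): in eight of ten counted steps the barrier shifts the same way, by +1.7 kcal/mol at one end and +4.4 kcal/mol at the other. For the step at hand, 5.8 kcal/mol plus 2.6 kcal/mol gives 8.4 kcal/mol, and the calculation in the conductor-like model of acetonitrile has 8.1 kcal/mol; the gap, 0.3 kcal/mol, lies inside the margin; the barrier in the gas phase, left as it is, lies 2.3 kcal/mol from the value computed in the conductor-like model of acetonitrile.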